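`Cc1ccc([C:1](=[O:8])[CH2:4][SiH:2](C)C)cc1>>Cc1ccc([C:1]([O:8][SiH:2](C)C)=[CH2:4])cc1`

`C[SiH:2](C)[CH2:4][C:1](c1ccccc1)=[O:8]>>C[SiH:2](C)[O:8][C:1](c1ccccc1)=[CH2:4]`

Each of the two reactions drawn here, read from left to right, is a 1,3-shift of a silyl group from carbon to oxygen.

Same skeleton in both members: a dimethylsilyl group, whose silicon Si2 carries one hydrogen and two methyl groups, is bonded to the methylene carbon C4. C4 is bonded to the carbonyl carbon C1, and O8 is the carbonyl oxygen. C1 also carries a benzene ring, so each reactant is an aryl ketone with silicon on the carbon next to the carbonyl. In both reactions Si2-O8 forms and Si2-C4 breaks. As drawn, C4-C1 rises to a double bond and C1-O8 drops to a single bond. The one change lies on the benzene ring. In the hydrogen member the ring has no substituent. In the methyl member a methyl group stands para to the ring carbon attached to C1. That methyl group is on no reacting atom and on no atom next to one. Each product is a silyl enol ether: C1 bears O8, the aryl ring and a terminal methylene, C4, while O8 bears the dimethylsilyl group. The silicon keeps its hydrogen and both methyl groups, and the para methyl group of the methyl member stays in place in its product.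

Every barrier below is an electronic energy in the gas phase; no structure is optimised anew for either level: the geometries are those of B3LYP-D3(BJ)/def2-SVP; which barrier is the lower is said only for gaps over 1.0 kcal/mol; both members' barriers are counted from the reactant at its lowest located minimum.

For the methyl member the barrier at B3LYP-D3(BJ)/def2-SVP is 32.8 kcal/mol, for the hydrogen member it is 31.9 kcal/mol: 0.9 kcal/mol apart, and so too close to call.

At ωB97M-V/def2-TZVP the barrier is 29.2 kcal/mol for the methyl member and 28.1 kcal/mol for the hydrogen member; the hydrogen member's is the lower by 1.1 kcal/mol.

The barriers move by -3.6 kcal/mol for the methyl member and by -3.8 kcal/mol for the hydrogen member between B3LYP-D3(BJ)/def2-SVP and ωB97M-V/def2-TZVP: the gap (the hydrogen member's barrier less the methyl member's) goes from -0.9 kcal/mol to -1.1 kcal/mol and so moves by 0.2 kcal/mol.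

Among 196 counted pairs that 185 reactions of the class form, the median size of a barrier's move is 3.4 kcal/mol, that of a gap's move 0.4 kcal/mol; 0.8 kcal/mol or less holds for eight of ten gaps; where the gap is called at B3LYP-D3(BJ)/def2-SVP, in 127 pairs, the order holds at ωB97M-V/def2-TZVP in 117, turns in none and is too close to call in 10; this pair is among those counted.

Turning to a further pair of the class, what the gap is at B3LYP-D3(BJ)/def2-SVP serves as the estimate at ωB97M-V/def2-TZVP, and 0.8 kcal/mol is what eight of ten keep within; a single barrier is another matter: its median move, 3.4 kcal/mol, is at least twice the gap's, 0.4 kcal/mol; how true either level is lies outside these numbers.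

Worked on this pair: a move of 0.2 kcal/mol, within the 0.8 kcal/mol that eight of ten keep; the order of the two is too close to call at B3LYP-D3(BJ)/def2-SVP and called at ωB97M-V/def2-TZVP, with the hydrogen member the lower.

How often such an estimate holds was counted on some computed cases of the class; for further cases it may hold less often.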